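`C[N@@+:9](c1ccccc1)([CH2:7][C:8]#[CH:5])[O-:2]>>C[N:9](c1ccccc1)[O:2][CH:5]=[C:8]=[CH2:7]`

`C[N@+:9](c1c(F)c(F)c(F)c(F)c1F)([CH2:7][C:8]#[CH:5])[O-:2]>>C[N:9](c1c(F)c(F)c(F)c(F)c1F)[O:2][CH:5]=[C:8]=[CH2:7]`

One class holds both reactions shown: taken from left to right as drawn, either one is a [2,3] shift of propargylamine N-oxides to O-allenyl hydroxylamines.

Both reactions share one set of reacting atoms: a nitrogen, N9, an oxygen, O2, and a three-carbon chain made up of C7, C8 and C5. The same bonds change in each. On the left-hand side of the phenyl member and of the pentafluorophenyl member, N9 carries a formal plus charge and O2 a formal minus charge. N9 is bonded to the methylene carbon C7, C7 is bonded to C8, and C8 is triple-bonded to the end carbon C5. On the right-hand side of each stands a neutral molecule in which C5, C8 and C7 form an allene, with C7 as its methylene end. The chain is attached to N9 through C7 on the left and to O2 through C5 on the right. The new bond is C5-O2, and C7-N9 is lost. C5-C8 is a triple bond on the left and a double bond on the right, and C8-C7 rises to a double bond from a single one.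

The one group that changes is the ring on N9: a plain phenyl ring in the phenyl member, and in the pentafluorophenyl member a ring with a fluorine on each of its five free carbons. On the left-hand side this ring is bonded directly to N9, an atom that loses a bond. On the right-hand side it is still bonded to N9, next to O2, the atom that carries the new bond.

Reaction energies are ranked with their signs, the more negative being the lower, and not ranked at 1.0 kcal/mol or less apart; neither kind of energy has structures of its own: structures and harmonic frequencies are those of B3LYP-D3(BJ)/def2-SVP; one definition serves both members: right-hand side less left-hand side, taken between the reactant and the product, each at its lowest located minimum; the reaction energies compared come from the single level B3LYP-D3(BJ)/def2-SVP, for the gas phase; free energy is meant at 298.15 K, with each molecule as an ideal gas at 1 atm.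

The phenyl member's reaction energy in electronic energy amounts to -25.5 kcal/mol, the pentafluorophenyl member's to -30.9 kcal/mol; the pentafluorophenyl member's reaction energy is the lower of the two, by 5.4 kcal/mol.

The reaction energies in free energy are -27.3 kcal/mol (the phenyl member) and -32.7 kcal/mol (the pentafluorophenyl member): the pentafluorophenyl member is lower in reaction energy by 5.4 kcal/mol.

The difference, the pentafluorophenyl member's reaction energy less the phenyl member's, is what a formal exchange would cost or give: the pentafluorophenyl member's reaction forwards together with the phenyl member's backwards.

As the kind of energy changes, the phenyl member's reaction energy shifts by -1.8 kcal/mol, the pentafluorophenyl member's by -1.8 kcal/mol; the difference is -5.4 kcal/mol both times: unchanged to the tenth.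

For this class the count runs over 46 pairs, which draw on 36 reactions: a pair's difference changes by a median of 0.3 kcal/mol, against 1.8 kcal/mol for a reaction energy alone, both as sizes; in eight pairs out of ten the change is 1.0 kcal/mol or less; 25 pairs can be ranked in electronic energy, and in free energy the ranking is unchanged in 23, reversed in none and lost, as too close, in 2; this pair is one of the pairs counted for the class.

Looking ahead to the next pair of this class, carry the difference in electronic energy over unchanged; eight times out of ten the difference in free energy lies within 1.0 kcal/mol of that; in 23 of the 25 ranked pairs the lower member stays the same; a difference changes by 0.3 kcal/mol in the median, a reaction energy on its own shifts by 1.8 kcal/mol: at least twice as much; the counts compare one setting with the other and give no verdict on the harmonic treatment.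

In this pair the difference is the same to the tenth at both settings, within the rule's 1.0 kcal/mol; the pentafluorophenyl member stays the lower member, in electronic energy and in free energy.

How often such an estimate holds was counted on some computed cases of the class; for further cases it may hold less often.

The electronic reaction energies are better taken from ωB97M-V/def2-TZVP, which on the same geometries gives -18.3 kcal/mol for the phenyl member and -24.0 kcal/mol for the pentafluorophenyl member.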